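`[CH:3]#[N+:1][NH-:5].c1coc([C:9]#[CH:8])n1>>c1coc(-[c:9]2[cH:3][n:1][nH:5][cH:8]2)n1` and `[CH:3]#[N+:1][NH-:5].c1cc([C:9]#[CH:8])ccn1>>c1cc(-[c:9]2[cH:3][n:1][nH:5][cH:8]2)ccn1`.

One class holds both reactions shown: taken from left to right as drawn, either one is a 1,3-dipolar cycloaddition of a nitrile imine to an alkyne.

The single change between the two structures is the ring on C9: the oxazol-2-yl member has an oxazol-2-yl ring there, and the 4-pyridyl member has a 4-pyridyl ring. Each left-hand side holds two separate molecules. One is the nitrile imine, common to both reactions, a three-atom chain in which C3 is triple-bonded to N1, N1 carries a positive charge, and N5 carries a negative charge and a hydrogen. The other is a terminal alkyne, with C8 triple-bonded to C9, a hydrogen on C8 and the varied ring on C9. Each right-hand side holds one molecule, in which C3, N1, N5, C8 and C9 make up a new five-membered ring that carries the varied ring on C9. Two bonds form in both reactions, C3-C9 and N5-C8. The triple bonds C3-N1 and C9-C8 are gone: each drops to a double bond in the new ring. The formal charges on N1 and N5 are gone as well. On both sides of each reaction, the varied ring stands directly on C9, an atom whose bonds change. The oxazol-2-yl ring is joined through its carbon between oxygen and nitrogen, the 4-pyridyl ring through its carbon opposite nitrogen.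

Which member has the lower, that is the more negative, reaction energy is said only for differences above 1.0 kcal/mol; the level B3LYP-D3(BJ)/def2-SVP and the gas phase are common to the four reaction energies; for both members the reaction energy is taken between the separate, relaxed molecules of the two sides, right-hand side less left-hand side; the structures of reactants and products were optimised once, at B3LYP-D3(BJ)/def2-SVP, and their harmonic frequencies come from that level too; in the zero-point-corrected energy each molecule's electronic energy is raised by the zero-point energy of its harmonic vibrations.

In electronic energy the oxazol-2-yl member shows a reaction energy of -115.3 kcal/mol, the 4-pyridyl member one of -110.5 kcal/mol; the two differ by 4.8 kcal/mol, with the oxazol-2-yl member the lower.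

In the zero-point-corrected energy, -108.2 kcal/mol is computed as the reaction energy of the oxazol-2-yl member, -103.4 kcal/mol as that of the 4-pyridyl member, so that the oxazol-2-yl member lies 4.8 kcal/mol lower.

Run the 4-pyridyl member's reaction forwards and the oxazol-2-yl member's backwards, on paper: the energy of that exchange is the 4-pyridyl member's reaction energy less the oxazol-2-yl member's.

From electronic energy to the zero-point-corrected energy, +7.1 kcal/mol is the shift of the oxazol-2-yl member's reaction energy and +7.1 kcal/mol that of the 4-pyridyl member's: the difference stays at +4.8 kcal/mol, the same to the tenth.

For this class the count runs over 114 pairs, which draw on 136 reactions: signs aside, the median is 5.7 kcal/mol for a reaction energy's shift and 0.2 kcal/mol for a difference's change, and 0.3 kcal/mol bounds the change in eight pairs out of ten; 87 pairs can be ranked in electronic energy, and in the zero-point-corrected energy the ranking is unchanged in 86, reversed in none and lost, as too close, in 1; this pair is part of that count.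

For a pair of the class that was not counted, the difference in electronic energy is kept as the estimate in the zero-point-corrected energy, with 0.3 kcal/mol either way covering eight cases out of ten; the lower member stays the lower in 86 of 87 pairs that can be ranked; one reaction energy alone shifts by 5.7 kcal/mol in the median, at least double the 0.2 kcal/mol of a difference; whether the harmonic treatment is right in itself, these counts do not say.

The rule holds exactly here: the difference is the same to the tenth at both settings; the ranking is the same both times: the oxazol-2-yl member lies lower in electronic energy and in the zero-point-corrected energy.

How often such an estimate holds was counted on some computed cases of the class; for further cases it may hold less often.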